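`Cl[C:2]1=[C:9](C2OCCO2)[O:6][C:1](=[O:3])[C:4]1=[O:10]`

How far along its path does the saddle point of this step lie, and where does that stand among steps of its class?

Start with the groups that the drawing puts at the reacting atoms: a chlorine on C2 and a dioxolane ring on C9, in the reaction `Cl[C:2]1=[C:9](C2OCCO2)[O:6][C:1](=[O:3])[C:4]1=[O:10]>>[O+:3]#[C-:1].Cl[C:2]([C:9](C1OCCO1)=[O:6])=[C:4]=[O:10]`. As drawn, from left to right, this step is a loss of carbon monoxide from a furan-2,3-dione to an alpha-oxoketene.

Now walk round the starting molecule, `Cl[C:2]1=[C:9](C2OCCO2)[O:6][C:1](=[O:3])[C:4]1=[O:10]`. Its main ring is five-membered, with four carbons and one oxygen. C1 carries the carbonyl oxygen O3 and is bonded to the ring oxygen O6 and to C4. C4 carries the carbonyl oxygen O10 and is bonded to C1 and C2, so the two carbonyl carbons stand side by side. C2 carries the chlorine and is joined to C9 by the carbon-carbon double bond of the ring. C9 carries the dioxolane ring and is bonded to O6, which closes the circuit. The dioxolane substituent is another five-membered ring, of three carbons and two oxygens. It is joined to C9 through the carbon between its two oxygens. None of the four carbons of the main ring carries a hydrogen.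

Next, the bonds. Two bonds break, O6-C1 and C1-C4. Both belong to C1, so C1 leaves the ring with O3 still on it. That pair is the small product, `[C-:1]#[O+:3]`, where C1-O3 is drawn as a triple bond, with a formal negative charge on C1 and a formal positive charge on O3. No bond forms between atoms that were unbonded in the starting molecule.

What remains of the ring is an open chain, `[O:10]=[C:4]=[C:2](Cl)[C:9](=[O:6])C1OCCO1`. O6-C9 rises to a double bond, which makes C9 a ketone carbon, and the dioxolane ring stays on it. C2-C9 drops to a single bond. C4-C2 rises to a double bond, and this gives the ketene unit, in which C4 has just two neighbours, C2 and O10. The chlorine stays on C2, now the carbon between the ketene unit and the ketone. The dioxolane ring has no bond among those that change.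

So where, between these two ends, does the saddle point lie?

At B3LYP-D3(BJ)/def2-SVP in the gas phase: electronic energies, counted from the minimum at the reactant end of the path; a bond's progress is the share made of its change in Wiberg bond order between the path's two ends. The step has a barrier of 30.1 kcal/mol and a reaction energy of +21.2 kcal/mol. The saddle point in numbers: O6-C1 2.15 Å (bond order 0.20) and C1-C4 2.13 Å (bond order 0.31). At the saddle point the two breaking bonds have come 72% of their way on the mean; its class, 158 steps computed alike, has a median of 69%, with eight of ten from 65% to 74%: this step lies inside that span. Halved at the median of their reaction energies, +18.8 kcal/mol, these steps show a median of 67% at the saddle points of the less uphill half and of 72% in the other half: in this class the bonds have come less far at the saddle points of the less uphill steps; this step is of the more uphill half. Three classes, computed alike and ordered by their median reaction energies, each with that median and, behind it, the median of how far the bonds have come at its saddle points: a diimide reduction of an alkene, 222 steps: -71.4 kcal/mol, 21%; a [2+2] cycloaddition of a ketene with an alkene to a cyclobutanone, 53 steps: -28.4 kcal/mol, 41%; this step's class, 158 steps: +18.8 kcal/mol, 69%. Of every 100 steps of this step's class 78 have the bond in O6-C1's place further along at the saddle point, 0 the one in C1-C4's place, and in 22 the two are level or no call can be made; in this step O6-C1 is the further along. Within 5 points of the median of this step's class: there lie eight of ten or more of its steps, and so much a next step of the class has to allow for; less far the less uphill that next step is.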